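`C[N+:2]([C-:7](OC(F)(F)F)[CH:4]=[CH2:9])=[CH2:5]>>C[N:2]1[C:7](OC(F)(F)F)=[CH:4][CH2:9][CH2:5]1`

`C[N+:2]([C-:7](c1ccccc1F)[CH:4]=[CH2:9])=[CH2:5]>>C[N:2]1[C:7](c2ccccc2F)=[CH:4][CH2:9][CH2:5]1`

Read from left to right, both reactions drawn here are of one class: each is a 1,5-electrocyclisation of a C-vinyl azomethine ylide.

The single change between the two structures is the group on C7: the trifluoromethoxy member carries a trifluoromethoxy group there, bonded through its oxygen, and the 2-fluorophenyl member carries a benzene ring bonded through one ring carbon, with fluorine on the neighbouring ring carbon. The rest of each reactant is drawn alike. N2 bears a methyl group, a positive formal charge and a double bond to the methylene carbon C5; it is also bonded to C7, which bears the negative formal charge. C7 is joined to C4, and C4 to the terminal methylene carbon C9 by a double bond, so C5 and C9 are the two ends of an open chain of five atoms. In both members C5-C9 forms, the one new bond as drawn, and no bond breaks outright. N2-C5 drops to a single bond, C4-C9 drops to a single bond, and C7-C4 rises to a double bond. The changed group stands on C7, one end of C7-C4, and C7 lies one atom from each end of the new bond: N2 separates it from C5, and C4 separates it from C9. Each product is a neutral five-membered ring of N2, C7, C4, C9 and C5, with the group on C7 and the methyl group on N2.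

One set of geometries, from B3LYP-D3(BJ)/def2-SVP, serves both kinds of energy, and the harmonic frequencies come from there too; gaps of 1.0 kcal/mol or less are left uncalled; every barrier below is computed at B3LYP-D3(BJ)/def2-SVP in the gas phase; for either member a barrier is the height above the reactant at its lowest located minimum; the free energies are for 298.15 K, each molecule taken as an ideal gas at 1 atm.

The trifluoromethoxy member comes to a barrier of 10.4 kcal/mol in electronic energy, the 2-fluorophenyl member to one of 12.0 kcal/mol; between the two lies a gap of 1.6 kcal/mol, the trifluoromethoxy member being the lower.

In free energy the calculation gives 10.1 kcal/mol for the trifluoromethoxy member and 11.7 kcal/mol for the 2-fluorophenyl member; the gap is 1.6 kcal/mol, and the lower barrier is the trifluoromethoxy member's.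

Going from electronic energy to free energy, the barrier of the trifluoromethoxy member moves by -0.3 kcal/mol, that of the 2-fluorophenyl member by -0.3 kcal/mol; the gap, the 2-fluorophenyl member's barrier less the trifluoromethoxy member's, stays at +1.6 kcal/mol: no move, to the tenth.

For the 123 pairs counted in this class, which 79 reactions make up, a single barrier moves by a median of 0.3 kcal/mol, the gap of a pair by a median of 0.3 kcal/mol, signs left aside; eight of ten gaps keep within 0.6 kcal/mol; of the 61 pairs whose gap is called in electronic energy, the order is kept in free energy by 58, turned round by none and too close to call for 3; this pair is among those counted.

For a further pair of this class, the gap in electronic energy carries over to free energy as it is, within 0.6 kcal/mol in eight cases of ten; a barrier by itself moves by 0.3 kcal/mol in the median, no further than a gap (0.3 kcal/mol); the 0.6 kcal/mol comes from the spread of the gaps' moves and holds nothing of the error of the harmonic treatment.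

Here the gap moves by 0.0 kcal/mol and so lies within the 0.6 kcal/mol that eight of ten keep; the order of the two holds, with the trifluoromethoxy member the lower in electronic energy as in free energy.

How often such an estimate holds was counted on some computed cases of the class; for further cases it may hold less often.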